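How high is the barrier of `CS/[CH:4]=[CH:7]/[C:9](C)=[CH2:5].C[C:8]#[C:1]C#N>>CS[C@@H:4]1[CH:7]=[C:9](C)[CH2:5][C:1](C#N)=[C:8]1C`, and what does its transition state look like?

The forecaster reasoned that the four-carbon chain running from C4 through C7 and C9 to C5 would add across the triple bond between C8 and C1. Let us give that thought its proper frame. The step drawn here, read from left to right, is a Diels-Alder reaction with an alkyne as the dienophile. Partner A is `[CH2:5]=[C:9](C)/[CH:7]=[CH:4]/SC`, which bears C4, C5, C7 and C9, and partner B is `C[C:8]#[C:1]C#N`, which bears C1 and C8.

Now read the drawing with me. C4 carries the methylthio group and C9 a methyl group, while C1 carries the cyano group and C8 a methyl group. C5 is a plain methylene end. The two bonds that form are C5-C1 and C4-C8, and they close a six-membered ring in the product. C7-C4 drops to a single bond, C5-C9 drops to a single bond and C9-C7 rises to a double bond. The triple bond between C1 and C8 is drawn double in the product.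

From there the forecaster reasoned that the methylthio group would raise the occupied orbital of partner A and concentrate density at C5. The methyl group on C9 was thought to reinforce that bias. The forecaster reasoned that the cyano group would withdraw from the alkyne and make C8 the site of the largest acceptor coefficient. The forecaster concluded that the pairing of C5 with C8 would be the electronically preferred one, and that the drawn pairing of C5 with C1 would be the less favoured regiochemistry. It thought that the substituted ends C4 and C8 would brush past each other. The forecaster expected a barrier somewhat above that of a well-matched pair.

The forecaster expected C5-C1 to be the more advanced bond at the saddle point, since it would join a terminal methylene to the cyano-bearing carbon. C4-C8 should lag, since it would join two substituted carbons. The forecaster pictured the alkyne bending substantially and partner A flattening only partway, with both bonds still short of their final lengths. It concluded that the transition state would be central.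

Now for the calculation. One convention first: unless the sentence names something else, read every energy as electronic energy at ωB97X-D/def2-TZVP on geometries from B3LYP-D3(BJ)/def2-SVP in the gas phase and every barrier as measured from the separated molecules. And one for the bonds: by bond order is meant the Wiberg bond order in the IAO basis, by charge the IAO charge, at B3LYP-D3(BJ)/def2-SVP.

Across the two partners, the gap from the HOMO of partner B to the LUMO of partner A at B3LYP-D3(BJ)/def2-SVP, 7.3 eV, is larger than the gap from the HOMO of partner A to the LUMO of partner B at B3LYP-D3(BJ)/def2-SVP, 4.3 eV.

Go next to the saddle point, where the optimised structure has C5-C1 at 2.19 Å at the transition state. The forecast of 2.15 Å for C5-C1 is 0.04 Å shorter than the calculated value and counts as a hit. On the other side of the ring, the computed geometry has C4-C8 at 2.40 Å. The forecast of 2.45 Å for C4-C8 is 0.05 Å longer than the calculated value and counts as a hit. For scale, the product has C5-C1 at 1.51 Å at the product end of the path and C4-C8 at 1.50 Å.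

Bond orders at the saddle point give C5-C1 with a bond order of 0.33 at the transition state and C4-C8 with a bond order of 0.26. Within the chain of partner A stand C9-C7 with a bond order of 1.32, C5-C9 with a bond order of 1.49 and C7-C4 with a bond order of 1.50. The former triple bond appears as C1-C8 with a bond order of 2.29. On average the two forming bonds stand at 29% of their change in bond order, with a synchronicity of 0.88 at the transition state. Along the path the bonds change in one stage. As for the position of the saddle point on the path, the blind forecast that the transition state would be central does not hold: this is an early transition state.

That leaves the energies. For the full step the calculation gives a -64.2 kcal/mol reaction energy at ωB97X-D/def2-TZVP//B3LYP-D3(BJ)/def2-SVP in the gas phase, in electronic energy, between the separate, relaxed molecules of the two sides. The climb to the saddle point, which you asked about, comes out as a 23.7 kcal/mol barrier at ωB97X-D/def2-TZVP//B3LYP-D3(BJ)/def2-SVP in the gas phase, in electronic energy, above the separated molecules. The blind forecast of 21.0 kcal/mol for the barrier in electronic energy above the separated molecules at ωB97X-D/def2-TZVP//B3LYP-D3(BJ)/def2-SVP in the gas phase lies 2.7 kcal/mol under the calculated value.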